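Start with the bonds that have to be made and broken, named by their labels, in this reaction: `Cl[C:11]1=[CH:2][C@@H:7]2[CH:4]=[CH:8][C@H:10]1[CH2:5][CH2:3]2>>Cl[c:11]1[cH:2][cH:7][cH:4][cH:8][cH:10]1.[CH2:5]=[CH2:3]`. The step drawn here, read from left to right, is a retro-Diels-Alder loss of an alkene from a bicyclooctadiene to an arene. The reactant is a chlorinated bicyclic diene: two bridgehead carbons, C7 and C10, each carrying one hydrogen, are joined by three two-carbon bridges. One bridge is C2-C11, drawn double, with the chlorine on C11. Another is C4-C8, also drawn double, with one hydrogen on each carbon. The third is C5-C3, two methylene carbons, with C5 bonded to C10 and C3 bonded to C7. Two bonds break, C7-C3 and C10-C5, and the methylene bridge leaves as ethene, where C5-C3 rises to a double bond. No bond forms between atoms that were apart. The remaining six carbons make the ring of chlorobenzene, in which C7-C2, C7-C4, C11-C10 and C10-C8 gain double-bond character, while C2-C11 and C8-C4 exchange their drawn double bonds for ring bonds of the arene. The level is B3LYP-D3(BJ)/def2-SVP throughout, and the kind of energy is electronic; every structure stays as optimised in the gas phase; a solvent model changes the energy alone; every barrier is taken from the reactant at its lowest located minimum. This step has a barrier of 29.3 kcal/mol in the gas phase and one of 29.0 kcal/mol in a conductor-like polarizable continuum model of toluene: a change of -0.3 kcal/mol. Across the 158 steps counted in this class, the shifts centre on a median of -0.4 kcal/mol, with eight of ten inside -0.6 kcal/mol to -0.1 kcal/mol; this step, itself counted, lies within that span. Where a further step of this class comes in, take 0.4 kcal/mol off the value in the gas phase, and the result estimates that step's barrier in the conductor-like model of toluene, in most cases within 0.3 kcal/mol, the farthest that the span runs from its median; the margin is as wide as the shift scatters in the class and says nothing of a model's accuracy; the margin of this class is larger than half of its median shift (0.3 kcal/mol against 0.4 kcal/mol): in eight of ten counted steps the barrier shifts the same way, by -0.6 kcal/mol at one end and -0.1 kcal/mol at the other. On the present step 29.3 kcal/mol less 0.4 kcal/mol comes out at 28.9 kcal/mol; in the conductor-like model of toluene the calculation finds 29.0 kcal/mol, a distance of 0.1 kcal/mol, inside the margin; the barrier in the gas phase, left as it is, lies 0.3 kcal/mol from the value computed in the conductor-like model of toluene.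

How often such an estimate holds was counted on some computed cases of the class; for further cases it may hold less often.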